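Who sits where in `CC(=O)[C:4]#[N+:9][S-:7].N#CC[N:6]=[CH2:5]>>CC(=O)[C:4]1=[N:9][S:7][N:6](CC#N)[CH2:5]1`? C4 carries an acetyl group and is drawn triple-bonded to N9. N9 bears the positive formal charge, and S7, bonded to it, bears the negative one. In the other molecule, C5 is a bare methylene end, double-bonded to N6, and N6 carries a cyanomethyl group. Reading across the arrow, C4-C5 forms and S7-N6 forms. C5-N6 drops to a single bond. C4-N9 is drawn triple on the left and double on the right. The product is a five-membered ring, with the acetyl group and the cyanomethyl group both kept as substituents.

The step drawn here, read from left to right, is a 1,3-dipolar cycloaddition of a nitrile sulfide to an imine.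

This way round is computed here as a rival to the other one; whether partners of these two kinds take it in an experiment is not said here.

How high is the saddle point between these two ends? And when I write down one number, what exactly am I calling the barrier?

As a convention for these notes, energies are given in electronic energy at ωB97M-V/def2-TZVP//B3LYP-D3(BJ)/def2-SVP in the gas phase, unless something else is named, and a barrier is counted from the separated molecules. Starting from the bare electronic energy, the calculation gives a barrier in electronic energy above the separated molecules at ωB97M-V/def2-TZVP//B3LYP-D3(BJ)/def2-SVP in the gas phase that comes to 9.7 kcal/mol.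

Now the kinds of energy, one rung at a time. With zero-point energy included, I note a barrier in electronic energy with zero-point energy above the separated molecules at ωB97M-V/def2-TZVP//B3LYP-D3(BJ)/def2-SVP in the gas phase that comes to 10.7 kcal/mol. The enthalpy rung shows a barrier in enthalpy above the separated molecules at ωB97M-V/def2-TZVP//B3LYP-D3(BJ)/def2-SVP in the gas phase that comes to 10.1 kcal/mol.

The next rung is the quantity that enters a rate constant in transition state theory.

Free energy with harmonic modes shows a barrier in free energy (harmonic, 1 atm) above the separated molecules at ωB97M-V/def2-TZVP//B3LYP-D3(BJ)/def2-SVP in the gas phase that comes to 23.6 kcal/mol. The low-mode treatment shows a barrier in free energy (low modes after Grimme, 1 atm) above the separated molecules at ωB97M-V/def2-TZVP//B3LYP-D3(BJ)/def2-SVP in the gas phase that comes to 24.3 kcal/mol. Changing the standard state shows a barrier in free energy (harmonic, 1 M) above the separated molecules at ωB97M-V/def2-TZVP//B3LYP-D3(BJ)/def2-SVP in the gas phase that comes to 21.7 kcal/mol. The fourth combination, low modes with the changed standard state, shows a barrier in free energy (low modes after Grimme, 1 M) above the separated molecules at ωB97M-V/def2-TZVP//B3LYP-D3(BJ)/def2-SVP in the gas phase that comes to 22.4 kcal/mol.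

Next, keep the structures and swap the method for the energy. Side by side, the barrier in electronic energy above the separated molecules in the gas phase, always with the saddle point and the minima on both sides as optimised at B3LYP-D3(BJ)/def2-SVP, comes to 4.0 kcal/mol at B3LYP-D3(BJ)/def2-SVP, 4.2 kcal/mol at B3LYP-D3(BJ)/6-31G(d), 5.9 kcal/mol at PBE0-D3(BJ)/def2-TZVP, 8.5 kcal/mol at ωB97X-D/def2-SVP and 9.7 kcal/mol at ωB97M-V/def2-TZVP.

Last come the continuum solvent models. Going from the gas phase to a conductor-like polarizable continuum model of acetonitrile at B3LYP-D3(BJ)/def2-SVP, in electronic energy, raises the barrier, counted from the separated molecules, by 2.7 kcal/mol. Going from the gas phase to a conductor-like polarizable continuum model of toluene at B3LYP-D3(BJ)/def2-SVP, in electronic energy, raises the barrier, counted from the separated molecules, by 1.4 kcal/mol.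

Where does the step lead, from the two molecules to the ring?

The step has a -25.4 kcal/mol reaction energy in electronic energy between the minima at the two ends of the path at B3LYP-D3(BJ)/def2-SVP in the gas phase. The step shows a -37.3 kcal/mol reaction energy in electronic energy between the minima at the two ends of the path at ωB97M-V/def2-TZVP//B3LYP-D3(BJ)/def2-SVP in the gas phase.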